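Start with the groups in `c1ccc([N-:1][N+:6]#[CH:9])cc1.c1ccc([N:2]=[C:7]=[S:3])cc1>>c1ccc(-[n:1]2[n:6][cH:9][s:3]/[c:7]2=[N:2]\c2ccccc2)cc1`: a phenyl ring sits on N1, a second phenyl ring sits on N2, and C9 carries a hydrogen. Partner A is `[CH:9]#[N+:6][N-:1]c1ccccc1`, which bears N1, N6 and C9, and partner B is `[S:3]=[C:7]=[N:2]c1ccccc1`, which bears N2, S3 and C7. The step drawn here, read from left to right, is a 1,3-dipolar cycloaddition of a nitrile imine to an isothiocyanate.

In partner A, N1 carries the formal negative charge and N6 the formal positive charge, with N6 standing between N1 and C9 and triply bonded to C9. In partner B, C7 stands between N2 and S3, doubly bonded to each. Reading across the arrow, C9-S3 forms and N1-C7 forms. S3-C7 drops to a single bond, and the triple bond C9-N6 ends as a double bond. The product has a five-membered ring. N2 stays outside that ring, attached to C7, and keeps its phenyl group.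

How close have the joining atoms come at the saddle point? The optimised structure has lengths of 2.49 Å for C9-S3 and 2.31 Å for N1-C7 at the transition state. For comparison, take C9-S3 at 1.75 Å at the product end of the path and N1-C7 at 1.40 Å.

Next, the bonding itself. The charges are IAO charges and the bond orders are of Wiberg's kind, in the IAO basis, at B3LYP-D3(BJ)/def2-SVP. How far has each new bond come? C9-S3 has made 26% of its change in bond order at the transition state, and N1-C7 has made 19% of its change in bond order. The bond order of N1-C7 at the transition state, 0.22, is smaller than that of C9-S3, 0.28. Among the old bonds, the saddle point has an S3-C7 bond order of 1.62 at the transition state and a C9-N6 bond order of 2.13. Where does this point lie between the two ends, and is there any stop along the way? The saddle point is early, and the path runs in one stage. The motion across the saddle point carries a single imaginary frequency of 318i cm-1, and of the stretching of the two forming bonds in the imaginary mode, C9-S3 makes up 52%.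

Which pairing of filled and empty orbitals lies closer? The gap from the HOMO of partner A to the LUMO of partner B at B3LYP-D3(BJ)/def2-SVP, 4.5 eV, is smaller than the gap from the HOMO of partner B to the LUMO of partner A at B3LYP-D3(BJ)/def2-SVP, 4.9 eV.

Now for the energies. What follows is free energy (low modes after Grimme, 1 atm) at ωB97M-V/def2-TZVP on geometries from B3LYP-D3(BJ)/def2-SVP in the gas phase wherever nothing else is named, with each barrier counted from the separated molecules. What does it cost to bend each partner into its saddle-point shape? The electronic distortion energy of partner A at B3LYP-D3(BJ)/def2-SVP in the gas phase, 12.3 kcal/mol, is larger than that of partner B, 9.2 kcal/mol. The same geometry carries an electronic interaction energy of -13.9 kcal/mol between the two distorted partners at the transition state at B3LYP-D3(BJ)/def2-SVP in the gas phase.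

How high is the climb from the two starting molecules? The calculation gives a 25.5 kcal/mol barrier above the separated molecules, in free energy (low modes after Grimme, 1 atm) at ωB97M-V/def2-TZVP//B3LYP-D3(BJ)/def2-SVP in the gas phase. And where does the step end? Past the saddle point comes a reaction energy between the separate, relaxed molecules of the two sides, in free energy (low modes after Grimme, 1 atm) at ωB97M-V/def2-TZVP//B3LYP-D3(BJ)/def2-SVP in the gas phase that comes to -42.3 kcal/mol.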